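`COC(=O)[N-:2][N+:4](C)=[CH2:5].COC[C:7]#[CH:3]>>COC[C:7]1=[CH:3][N:2](C(=O)OC)[N:4](C)[CH2:5]1`

`COC(=O)[N-:2][N+:4](C)=[CH2:5].Fc1ccc([C:7]#[CH:3])cc1>>COC(=O)[N:2]1[N:4](C)[CH2:5][C:7](c2ccc(F)cc2)=[CH:3]1`

One class holds both reactions shown: taken from left to right as drawn, either one is a 1,3-dipolar cycloaddition of an azomethine imine to an alkyne.

The methoxymethyl member and the 4-fluorophenyl member share one left-hand molecule, the azomethine imine. Its reacting chain runs through three atoms: N2, which carries a negative formal charge and a methoxycarbonyl group; N4, which carries a positive formal charge and a methyl group; and C5, a methylene end joined to N4 by a double bond. The other left-hand molecule of each member is a terminal alkyne, with C3 as its hydrogen-bearing end and C7 as its internal carbon. The right-hand side of each member is a single molecule built on a five-membered ring, and it carries no formal charges. The ring atoms are C5, C7, C3, N2 and N4. Two bonds form: C5-C7 and N2-C3. C5-N4 drops to a single bond and C7-C3 drops to a double bond; no bond between labelled atoms is gone. The one group that is changed is the substituent on C7: a methoxymethyl group in the methoxymethyl member, a 4-fluorophenyl group in the 4-fluorophenyl member. On the left-hand side this group sits directly on the alkyne carbon C7. On the right-hand side it sits on the same atom, now a ring carbon bonded to C5 and doubly bonded to C3. In each member, then, the group stands on an atom whose bonds change, and it is attached through carbon: the methylene carbon of the methoxymethyl group, the ring carbon opposite the fluorine in the 4-fluorophenyl group.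

Which member has the lower, that is the more negative, reaction energy is said only for differences above 1.0 kcal/mol; the structures of reactants and products were optimised once, in the gas phase, and both media use them; both reaction energies are defined alike: the difference between the separate, relaxed molecules of the two sides, with the left-hand side subtracted; only the medium changes; the reaction energies stay electronic and at B3LYP-D3(BJ)/def2-SVP.

In the gas phase the methoxymethyl member shows a reaction energy of -70.8 kcal/mol, the 4-fluorophenyl member one of -69.4 kcal/mol, so that the methoxymethyl member lies 1.4 kcal/mol lower.

In a conductor-like polarizable continuum model of acetonitrile, -64.7 kcal/mol is computed as the reaction energy of the methoxymethyl member, -64.0 kcal/mol as that of the 4-fluorophenyl member, 0.7 kcal/mol from each other: no lower member is named.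

On paper, the 4-fluorophenyl member's reaction forwards and the methoxymethyl member's backwards add up to an exchange, whose energy is the 4-fluorophenyl member's reaction energy less the methoxymethyl member's.

As the medium changes, the methoxymethyl member's reaction energy shifts by +6.1 kcal/mol, the 4-fluorophenyl member's by +5.4 kcal/mol; that takes the difference from +1.4 kcal/mol to +0.7 kcal/mol: a change of 0.7 kcal/mol.

For 263 counted pairs from 257 reactions of the class, one reaction energy shifts by 5.7 kcal/mol and a pair's difference by 0.6 kcal/mol (median sizes); in eight pairs out of ten the difference changes by 1.3 kcal/mol at most; for the 197 pairs that can be ranked in the gas phase, the ranking in the conductor-like model of acetonitrile is the same in 179, reversed in none and too close to call in 18; this pair is one of the pairs counted for the class.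

Given a further pair from this class, take the difference as it stands in the gas phase and use that value in the conductor-like model of acetonitrile: eight pairs out of ten stay within 1.3 kcal/mol; of the 197 ranked pairs the ranking survives in 179; one reaction energy alone shifts by 5.7 kcal/mol in the median, at least double the 0.6 kcal/mol of a difference; the counts compare one setting with the other and give no verdict on the continuum model.

The rule, applied to this pair, misses by 0.7 kcal/mol, within the 1.3 kcal/mol allowed; the ranking that can be given in the gas phase, with the methoxymethyl member lower, is too close to call in the conductor-like model of acetonitrile.

How often such an estimate holds was counted on some computed cases of the class; for further cases it may hold less often.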